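The diene `Cl[C:5]1=[CH:3]C[CH:8]=[CH:7]1` carries a chlorine on C5, an inner diene carbon bonded to the terminus C3, and the other terminus, C8, is tied to C3 through a ring methylene. In the dienophile `[CH2:2]=[CH:6]C(=O)C(F)(F)F`, C6 bears the trifluoroacetyl group and C2 is a methylene end. Two bonds form, C3-C6 and C8-C2. C5-C7 rises to a double bond. C3-C5, C7-C8 and C6-C2 each drop to a single bond. At the transition state the reacting atoms form a ring of six atoms, in an endo arrangement, with the ketone carbonyl s-cis to the C6-C2 double bond.

From these structures the forecaster reasoned that the ketone conjugated to the alkene should lower the empty orbital energy and that the trifluoromethyl group should pull it lower still. The ring-locked diene would pay no conformational penalty. The forecaster judged that the chlorine on C5 would change the donor ability of the diene by a small net amount. A small penalty was expected for joining the acyl-bearing C6 to C3 beside the chlorinated C5. The forecaster expected a low barrier, lower than for a simple enone. It reasoned that two pi bonds would be traded for two sigma bonds, and it expected a strongly downhill reaction with the bicyclic frame offsetting only part of the gain.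

What follows is electronic energy at ωB97M-V/def2-TZVP on geometries from B3LYP-D3(BJ)/def2-SVP in the gas phase wherever nothing else is named, with each barrier counted from the separated molecules. The calculation gives this saddle point a 9.0 kcal/mol barrier in electronic energy above the separated molecules at ωB97M-V/def2-TZVP//B3LYP-D3(BJ)/def2-SVP in the gas phase. For the height of the saddle point, the blind forecast of 13.5 kcal/mol for the barrier in electronic energy above the separated molecules at ωB97M-V/def2-TZVP//B3LYP-D3(BJ)/def2-SVP in the gas phase came out 4.5 kcal/mol too high.

With zero-point energy included, the same saddle point has a 10.9 kcal/mol barrier in electronic energy with zero-point energy above the separated molecules at ωB97M-V/def2-TZVP//B3LYP-D3(BJ)/def2-SVP in the gas phase. Next comes a 10.2 kcal/mol barrier in enthalpy above the separated molecules at ωB97M-V/def2-TZVP//B3LYP-D3(BJ)/def2-SVP in the gas phase. The enthalpy of activation is the difference in enthalpy between the saddle point and the separated molecules. Going from electronic energy to enthalpy at B3LYP-D3(BJ)/def2-SVP in the gas phase raises the barrier, counted from the separated molecules, by 1.2 kcal/mol. Free energy comes next, where going from electronic energy to free energy (harmonic, 1 atm) at B3LYP-D3(BJ)/def2-SVP in the gas phase raises the barrier, counted from the separated molecules, by 14.8 kcal/mol. The saddle point then stands at a 23.8 kcal/mol barrier in free energy (harmonic, 1 atm) above the separated molecules at ωB97M-V/def2-TZVP//B3LYP-D3(BJ)/def2-SVP in the gas phase. Treating the low modes after Grimme yields a 24.9 kcal/mol barrier in free energy (low modes after Grimme, 1 atm) above the separated molecules at ωB97M-V/def2-TZVP//B3LYP-D3(BJ)/def2-SVP in the gas phase. A change of standard state brings a 21.9 kcal/mol barrier in free energy (harmonic, 1 M) above the separated molecules at ωB97M-V/def2-TZVP//B3LYP-D3(BJ)/def2-SVP in the gas phase. The Grimme treatment at that standard state yields a 23.0 kcal/mol barrier in free energy (low modes after Grimme, 1 M) above the separated molecules at ωB97M-V/def2-TZVP//B3LYP-D3(BJ)/def2-SVP in the gas phase.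

The other end of the path is the product `O=C([C@@H]1C[C@@H]2C=C(Cl)[C@H]1C2)C(F)(F)F`, for which the calculation has a reaction energy of -31.5 kcal/mol in electronic energy between the separate, relaxed molecules of the two sides at ωB97M-V/def2-TZVP//B3LYP-D3(BJ)/def2-SVP in the gas phase. The blind forecast of -36.0 kcal/mol for the reaction energy in electronic energy between the separate, relaxed molecules of the two sides at ωB97M-V/def2-TZVP//B3LYP-D3(BJ)/def2-SVP in the gas phase came out 4.5 kcal/mol too low.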